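In `C[C:1]#[N+:9][N-:7][C:8](C1CCC1)=[CH2:3]>>C[C:1]1=[N:9][N:7]=[C:8](C2CCC2)[CH2:3]1` the reacting atoms carry a methyl group on C1, a cyclobutyl group on C8 and hydrogens alone on the methylene end C3, while N7 and N9 carry no group of their own.

As drawn, from left to right, this step is a 1,5-electrocyclisation of an N-vinyl nitrile imine.

The left side is a single molecule with formal charges: plus on N9, minus on N7. Its reacting atoms run in the sequence C1, N9, N7, C8, C3, with C1 triple-bonded to N9 at one end and C3 double-bonded to C8 at the other. The right side is also a single molecule, this time neutral as drawn, and it contains a five-membered ring with its two nitrogens adjacent. One bond is new on the product side: C1-C3, joining the two ends of the sequence. That new bond makes C3 the saturated ring carbon, flanked by C1 and C8. No bond is gone outright, and no atom leaves; the drawing shows changes of bond multiplicity instead. C1-N9 is triple on the left and double on the right. C8-C3 drops to a single bond. N7-C8 rises to a double bond.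

The level is B3LYP-D3(BJ)/def2-SVP in the gas phase, for geometries and harmonic frequencies too; throughout this class one molecule becomes another; for both reaction energies the reactant side's energy is taken off the product side's: a difference between the reactant and the product, each at its lowest located minimum; 298.15 K, every species an ideal gas at 1 atm.

This step's reaction energy: -40.5 kcal/mol in electronic energy, -37.1 kcal/mol in free energy; the correction is +3.4 kcal/mol.

The correction splits into +0.6 kcal/mol from zero-point energy and thermal enthalpy and +2.8 kcal/mol from the entropy term.

Taking every class together, over 14,077 computed steps in which one molecule becomes another, none larger than 26 non-hydrogen atoms, around a median of 0.0 kcal/mol, four in five of the corrections lie from -1.7 kcal/mol to +2.8 kcal/mol; where no class is known, nothing is added to the electronic reaction energy; keep a margin of 2.8 kcal/mol.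

In this class by itself 133 steps are counted: a median correction of +3.5 kcal/mol, with four in five from +2.4 kcal/mol to +4.0 kcal/mol; this step's own correction lies inside that range.

To estimate the reaction energy in free energy of a further step of this class, add 3.5 kcal/mol to its electronic reaction energy and allow 1.1 kcal/mol, as far as that range reaches from the median; both margins are on the correction between the two kinds of energy, neither on the level's own error.

Worked on this step, the rule by the count of molecules keeps -40.5 kcal/mol; computed: -37.1 kcal/mol; 3.4 kcal/mol apart, outside the count's margin of 2.8 kcal/mol.

With the class known, -40.5 kcal/mol plus 3.5 kcal/mol comes to -37.0 kcal/mol, which leaves 0.1 kcal/mol to the computed -37.1 kcal/mol, inside the class's margin of 1.1 kcal/mol; of the two the class's rule lands nearer. On the same geometries the more reliable ωB97M-V/def2-TZVP gives this step an electronic reaction energy of -51.1 kcal/mol.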